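`CC(C)O/[CH:1]=[CH:7]\[CH2:8][O:4][C:3]#[N:9]>>CC(C)O[C@@H:1]([CH:7]=[CH2:8])[N:9]=[C:3]=[O:4]`

`O=C(C(F)(F)F)/[CH:1]=[CH:7]\[CH2:8][O:4][C:3]#[N:9]>>O=C(C(F)(F)F)[C@@H:1]([N:9]=[C:3]=[O:4])[CH:7]=[CH2:8]`

Each of the two reactions drawn here, read from left to right, is a [3,3]-sigmatropic rearrangement of an allylic cyanate or thiocyanate to an isocyanate or isothiocyanate.

The single change between the two structures is the group on C1: the isopropoxy member has an isopropoxy group there, joined through its oxygen, and the trifluoroacetyl member has a trifluoroacetyl group, joined through its carbonyl carbon. C1 is itself a reacting atom, the carbon that takes on the new bond to nitrogen, so the changed group sits directly on an atom that gains a bond. The rest of the two molecules is identical. Each is an allylic cyanate: C1 is double-bonded to C7, C7 is joined to the methylene carbon C8, C8 carries O4, and O4 carries the cyano group, with C3 triple-bonded to N9. In both reactions N9-C1 forms and O4-C8 breaks. The six atoms C1, C7, C8, O4, C3 and N9 make up the ring of the transition state. From reactant to product C7-C1 drops to a single bond, C8-C7 rises to a double bond, C3-O4 rises to a double bond, and N9-C3 goes from triple to double as drawn. Each product is an isocyanate: C1 carries N9, its isopropoxy or trifluoroacetyl group, and a vinyl group made of C7 and C8.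

A gap is called only where it is larger than 1.0 kcal/mol; no structure is optimised anew for either level: the geometries are those of B3LYP-D3(BJ)/def2-SVP; the numbers compared are electronic energies in the gas phase; either member's barrier starts from the reactant at its lowest located minimum.

At B3LYP/def2-SVP the barrier is 10.6 kcal/mol for the isopropoxy member and 20.7 kcal/mol for the trifluoroacetyl member: the isopropoxy member has the lower barrier, by 10.1 kcal/mol.

At B3LYP-D3(BJ)/def2-SVP one finds a barrier of 9.3 kcal/mol for the isopropoxy member and of 16.8 kcal/mol for the trifluoroacetyl member; between the two lies a gap of 7.5 kcal/mol, the isopropoxy member being the lower.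

Set against B3LYP/def2-SVP, B3LYP-D3(BJ)/def2-SVP moves the isopropoxy member's barrier by -1.3 kcal/mol and the trifluoroacetyl member's by -3.9 kcal/mol; the gap between the two, counted as the trifluoroacetyl member's barrier less the isopropoxy member's, changes from +10.1 kcal/mol to +7.5 kcal/mol, by 2.6 kcal/mol.

Among 206 counted pairs that 148 reactions of the class form, a single barrier moves by a median of 1.5 kcal/mol, the gap of a pair by a median of 0.5 kcal/mol, signs left aside; eight of ten gaps stay within 1.2 kcal/mol; 144 of the pairs have a gap that is called at B3LYP/def2-SVP: at B3LYP-D3(BJ)/def2-SVP the order is kept in 132 of these, turned round in none and too close to call in 12; this pair is among those counted.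

Should a further pair of this class come up, the gap at B3LYP/def2-SVP stands for the gap at B3LYP-D3(BJ)/def2-SVP, give or take 1.2 kcal/mol in eight cases of ten; against a gap's 0.5 kcal/mol, a barrier's own median move is 1.5 kcal/mol: twice as much or more; how true either level is lies outside these numbers.

The gap of this pair moves by 2.6 kcal/mol, which lies beyond the 1.2 kcal/mol that covers eight cases of ten; and the order stands: the lower barrier is the isopropoxy member's at B3LYP/def2-SVP and at B3LYP-D3(BJ)/def2-SVP.

How often such an estimate holds was counted on some computed cases of the class; for further cases it may hold less often.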